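In `C/[N:8]=[N+:3](\C)[N-:9]C1CC1.C[CH:4]=[CH2:5]>>C[N:8]1[N:3](C)[N:9](C2CC2)[C@@H:4](C)[CH2:5]1`, N8 carries a methyl group, and N3, the central nitrogen, carries a methyl group and the formal positive charge. N9 bears the formal negative charge and a cyclopropyl group. On the alkene, C4 bears a methyl group and C5 is a methylene end. As drawn, from left to right, this step is a 1,3-dipolar cycloaddition of an azimine to an alkene. N8-C5 and N9-C4 form in this step, so the product is a saturated ring of five atoms, three of them nitrogen. N8-N3 drops to a single bond, and C5-C4 drops to a single bond.

The forecaster reasoned that propene brought no electronic activation. It concluded that the barrier would rest on the intrinsic reactivity of a high-energy nitrogen dipole. For the reaction energy, the forecaster reasoned that two strong carbon-nitrogen sigma bonds would replace a carbon-carbon pi bond and a weak nitrogen-nitrogen pi bond. It expected relief of the charge separation to help. The forecaster thought the two nitrogen-nitrogen single bonds left in the product would be weak. Eclipsing in the new ring should offset part of the gain. The forecaster concluded that the step would run clearly downhill.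

For what comes next, unless something else is named, an energy here is an electronic energy at ωB97M-V/def2-TZVP on geometries from B3LYP-D3(BJ)/def2-SVP in the gas phase and a barrier is counted from the separated molecules. The transition state computed for this step is the endo one. The calculation finds a barrier of 17.8 kcal/mol at ωB97M-V/def2-TZVP//B3LYP-D3(BJ)/def2-SVP in the gas phase, in electronic energy, above the separated molecules. The blind forecast of 16.0 kcal/mol for the barrier in electronic energy above the separated molecules at ωB97M-V/def2-TZVP//B3LYP-D3(BJ)/def2-SVP in the gas phase proved 1.8 kcal/mol too low, which counts as a hit.

Zero-point energy is the first term to enter, with a barrier of 19.5 kcal/mol at ωB97M-V/def2-TZVP//B3LYP-D3(BJ)/def2-SVP in the gas phase, in electronic energy with zero-point energy, above the separated molecules. Enthalpy brings a barrier of 18.6 kcal/mol at ωB97M-V/def2-TZVP//B3LYP-D3(BJ)/def2-SVP in the gas phase, in enthalpy, above the separated molecules. Free energy then stands at a barrier of 32.8 kcal/mol at ωB97M-V/def2-TZVP//B3LYP-D3(BJ)/def2-SVP in the gas phase, in free energy (harmonic, 1 atm), above the separated molecules. The low modes come next, with a barrier of 32.8 kcal/mol at ωB97M-V/def2-TZVP//B3LYP-D3(BJ)/def2-SVP in the gas phase, in free energy (low modes after Grimme, 1 atm), above the separated molecules. For a dissolved species, the standard state of a free energy is a fixed reference concentration, the molar scale, in place of a fixed gas pressure. The harmonic treatment on that scale yields a barrier of 30.9 kcal/mol at ωB97M-V/def2-TZVP//B3LYP-D3(BJ)/def2-SVP in the gas phase, in free energy (harmonic, 1 M), above the separated molecules. The low-mode treatment on that scale yields a barrier of 30.9 kcal/mol at ωB97M-V/def2-TZVP//B3LYP-D3(BJ)/def2-SVP in the gas phase, in free energy (low modes after Grimme, 1 M), above the separated molecules.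

The count can also start from the complex of the two partners. From that zero the climb is a barrier of 23.0 kcal/mol at ωB97M-V/def2-TZVP//B3LYP-D3(BJ)/def2-SVP in the gas phase, in electronic energy, above the complex of the two partners. The same zero carries a barrier of 22.3 kcal/mol at ωB97M-V/def2-TZVP//B3LYP-D3(BJ)/def2-SVP in the gas phase, in enthalpy, above the complex of the two partners. It also carries a barrier of 25.6 kcal/mol at ωB97M-V/def2-TZVP//B3LYP-D3(BJ)/def2-SVP in the gas phase, in free energy (low modes after Grimme, 1 atm), above the complex of the two partners. How far apart do the two zeros lie? Counted from the complex of the two partners the barrier in electronic energy at B3LYP-D3(BJ)/def2-SVP in the gas phase is 7.1 kcal/mol higher than counted from the separated molecules. The depth of the complex is no sharp number here: in a double-zeta basis close partners borrow each other's basis functions, and that lowers both the complex and the transition state by a few kcal/mol against the separated molecules.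

The path ends with a reaction energy of -29.7 kcal/mol at ωB97M-V/def2-TZVP//B3LYP-D3(BJ)/def2-SVP in the gas phase, in electronic energy, between the minima at the two ends of the path. The geometry calculation records a reaction energy of -23.8 kcal/mol at B3LYP-D3(BJ)/def2-SVP in the gas phase, in electronic energy, between the minima at the two ends of the path. The two sides as free molecules show a reaction energy of -38.5 kcal/mol at ωB97M-V/def2-TZVP//B3LYP-D3(BJ)/def2-SVP in the gas phase, in electronic energy, between the separate, relaxed molecules of the two sides. The blind forecast of -32.0 kcal/mol for the reaction energy in electronic energy between the separate, relaxed molecules of the two sides at ωB97M-V/def2-TZVP//B3LYP-D3(BJ)/def2-SVP in the gas phase proved 6.5 kcal/mol too high.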